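How does this four-membered ring open, and what does that step cost?

Begin with the drawing, because everything can be read from it: `COC[C:5]1=[CH:6][O:1][C:2]1(C)C>>COC[C:5]([CH:6]=[O:1])=[C:2](C)C`. The molecule on the left is a four-membered ring holding one oxygen. Around that ring, C2 carries two methyl groups, C5 carries the methoxymethyl group and C6 carries one hydrogen. O1 sits between C2 and C6, and the ring double bond joins C5 and C6.

As drawn, from left to right, this step is a four-electron ring opening of a 2H-oxete.

Now compare the two sides. The drawing has one bond breaking, O1-C2. The rest is a shift of bonding within the same atoms: O1-C6 rises to a double bond, C5-C2 rises to a double bond and C6-C5 drops to a single bond.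

So what do we need to ask? Start with the breaking bond: how long is it at the transition state? The calculation has O1-C2 measuring 1.50 Å at the reactant end of the path and O1-C2 measuring 2.09 Å at the transition state.

Length alone leaves the other bonds out of the story, so we turn to bond orders and charges. For these, bond orders are Wiberg bond orders in the IAO basis and charges are IAO charges, at B3LYP-D3(BJ)/def2-SVP. How far has the breaking bond come, and where do its neighbours stand? O1-C2 stands at 58% of its change in bond order at the transition state, with O1-C2 with a bond order of 0.41. The bonds around it show O1-C6 with a bond order of 1.40, C5-C2 with a bond order of 1.15 and C6-C5 with a bond order of 1.48.

Does O1 take up electrons as its bond to C2 stretches? The computed charges are a charge of -0.38 e on O1 at the reactant end of the path and a charge of -0.48 e on O1 at the transition state. The other end of the breaking bond has a charge of 0.26 e on C2 at the reactant end of the path and a charge of 0.28 e on C2 at the transition state.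

Where between reactant and product does this structure lie, and does anything interrupt the path? The transition state is central, and the path has a single stage.

That leaves your second question, the cost. For the energies, here the level is PBE0-D3(BJ)/def2-SVP//B3LYP-D3(BJ)/def2-SVP in the gas phase, energies are told in electronic energy and a barrier is measured from the reactant at its lowest located minimum, save where something else is named. The step faces a 27.5 kcal/mol barrier at PBE0-D3(BJ)/def2-SVP//B3LYP-D3(BJ)/def2-SVP in the gas phase, in electronic energy, above the reactant at its lowest located minimum. And where does it end? The ring opening closes with a -19.5 kcal/mol reaction energy at PBE0-D3(BJ)/def2-SVP//B3LYP-D3(BJ)/def2-SVP in the gas phase, in electronic energy, between the reactant and the product, each at its lowest located minimum.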